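`C[C@@H:7]1[N:8]=[N:2][CH2:4][CH:6]=[C:9]1C(F)(F)F`

In the ring of the reactant, C7 bears a methyl group and one hydrogen and is a stereocentre as drawn, and the adjacent C9 bears a trifluoromethyl group and no hydrogen. The reaction as drawn is `C[C@@H:7]1[N:8]=[N:2][CH2:4][CH:6]=[C:9]1C(F)(F)F>>C/[CH:7]=[C:9](\C(F)(F)F)[CH:6]=[CH2:4].[N:8]#[N:2]`. The step drawn here, read from left to right, is a retro-Diels-Alder loss of dinitrogen from a 3,6-dihydropyridazine to a diene. The reactant is a six-membered ring of four carbons and two nitrogens, closed through C7, N8, N2, C4, C6 and C9. The nitrogen atoms N8 and N2 are joined by a double bond, and each has one carbon neighbour in the ring: N8 is attached to C7, and N2 to C4. C4 is a methylene carbon with two hydrogens and no other substituent. C6 bears one hydrogen and is joined to C9 by the carbon-carbon double bond of the ring. The two ring carbons bonded to nitrogen thus differ as drawn: C7 carries the methyl group, and C4 carries none.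

Two bonds break, C7-N8 and C4-N2, and these are the two carbon-nitrogen bonds of the ring. The ring opens, and N2 and N8 end as dinitrogen, with a triple bond between them. C7-C9 rises to a double bond, C6-C4 rises to a double bond, and C9-C6 drops to a single bond. In the open-chain diene, C4 is a methylene end, C7 is no longer a stereocentre, and the C7-C9 double bond has a defined geometry as drawn. Neither product has a ring, and no bond forms between atoms that are unbonded in the reactant.

On geometries from B3LYP-D3(BJ)/def2-SVP throughout: electronic energies in the gas phase, with barriers from the reactant at its lowest located minimum. This step's barrier reads 10.3 kcal/mol at M06-2X/def2-TZVP and 11.5 kcal/mol at ωB97M-V/def2-TZVP, a move by +1.2 kcal/mol. Over 326 steps of the class, computed alike, that change has a median of +1.1 kcal/mol; its middle eight tenths run from +0.9 kcal/mol to +1.5 kcal/mol: this step lies inside that span. The barrier at M06-2X/def2-TZVP with the class's median added came within 0.4 kcal/mol of the barrier at ωB97M-V/def2-TZVP in eight of ten or more of these steps: allow for as much on a next step of the class. This step's own sum, 11.4 kcal/mol, misses its barrier at ωB97M-V/def2-TZVP by 0.1 kcal/mol: within the allowance.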